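In `C[C-:4]=[N+:8]=[C:6](C)[CH:9]=[CH2:5]` a chain of five labelled atoms runs from C4 through N8, C6 and C9 to C5. C4 carries a methyl group and the formal negative charge; its neighbour N8 carries the formal positive charge and is drawn with a double bond to each side. C6 bears the second methyl group and the vinyl unit, whose inner carbon is C9 and whose methylene end is C5. The two ends of the chain, C4 and C5, are unbonded in the reactant. In the product `C[C:4]1=[N:8][C:6](C)=[CH:9][CH2:5]1` they are joined, so a ring closes. C5-C4 forms, and it is the only new bond of the step. The drawn structures show the rest of the reorganisation. C5-C9 drops to a single bond. C6-C9 rises to a double bond. C6-N8 drops to a single bond. Both formal charges are gone in the product, and both methyl groups stay where they were, on C4 and on C6. At the saddle point the reacting atoms form a ring of five atoms.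

The saddle point and the minima on both sides of it were optimised at B3LYP-D3(BJ)/def2-SVP in the gas phase; each of the two other levels is a single point on those structures. What stays open can be put as questions. How high is the climb from the open chain to the ring closure? How much does that number move when the level is changed while the structures are kept? How much energy does the closure set free at each level? For the energies one convention applies: barriers are counted from the minimum at the reactant end of the path; unless something else is named they are given in electronic energy, in the gas phase, at B3LYP-D3(BJ)/def2-SVP.

For the climb, keeping the structures of the saddle point and of the minima on both sides as B3LYP-D3(BJ)/def2-SVP gave them, the barrier in electronic energy above the minimum at the reactant end of the path in the gas phase is 11.7 kcal/mol at B3LYP-D3(BJ)/def2-SVP, 11.6 kcal/mol at M06-2X/def2-TZVP and 9.0 kcal/mol at ωB97M-V/def2-TZVP.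

The reaction energies come next, in the same order of levels. At the geometry's own level the closure comes with a -44.0 kcal/mol reaction energy in electronic energy between the minima at the two ends of the path at B3LYP-D3(BJ)/def2-SVP in the gas phase. The first single point yields a -49.7 kcal/mol reaction energy in electronic energy between the minima at the two ends of the path at M06-2X/def2-TZVP//B3LYP-D3(BJ)/def2-SVP in the gas phase. The second single point yields a -53.2 kcal/mol reaction energy in electronic energy between the minima at the two ends of the path at ωB97M-V/def2-TZVP//B3LYP-D3(BJ)/def2-SVP in the gas phase.

There remain the shifts of the barrier against the geometry's own level. For the first of the other levels, in electronic energy in the gas phase, the change from B3LYP-D3(BJ)/def2-SVP to M06-2X/def2-TZVP//B3LYP-D3(BJ)/def2-SVP moves the barrier, counted from the minimum at the reactant end of the path, by 0.1 kcal/mol, which counts as about the same. For the second, in electronic energy in the gas phase, the change from B3LYP-D3(BJ)/def2-SVP to ωB97M-V/def2-TZVP//B3LYP-D3(BJ)/def2-SVP lowers the barrier, counted from the minimum at the reactant end of the path, by 2.7 kcal/mol.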